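Question: for `COC(=O)[N-:8]/[N+:5](C)=[N:2]/C.CO[CH:1]=[CH2:3]>>COC(=O)[N:8]1[N:5](C)[N:2](C)[CH2:3][C@H:1]1OC`, trace the path from the reactant end to the product end and state where the transition state lies and how high the barrier is.

Answer: two bonds have to be made, N2-C3 and N8-C1. Two bonds drawn double, N2-N5 and C3-C1, each drop to a single bond. No bond is drawn as broken outright: every pair of atoms joined on the left stays joined on the right. The molecule on the left is `C/[N:2]=[N+:5](\C)[N-:8]C(=O)OC`, a chain of three nitrogens: N8 carries the ester group and the formal negative charge, N5 carries a methyl group and the formal positive charge, and N2 carries a methyl group. The other molecule is `[CH2:3]=[CH:1]OC`, in which C1 bears the methoxy group and C3 is the methylene end. N2, one end of the chain, meets C3, and N8, the other end, meets C1, so a ring of five atoms closes: N8, N5, N2, C3, C1. The product `COC(=O)[N:8]1[C@H:1](OC)[CH2:3][N:2](C)[N:5]1C` holds that ring, with the ester group on N8, methyl groups on N5 and N2 and the methoxy group on C1, while C3 is now a ring methylene. The transition state treated here is the exo one.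

The step drawn here, read from left to right, is a 1,3-dipolar cycloaddition of an azimine to an alkene.

The bond orders are of Wiberg's kind, in the IAO basis. The setting, unless another is named: electronic energy, B3LYP-D3(BJ)/def2-SVP, the gas phase, with a barrier measured from the complex of the two partners.

The atoms to look at on the way are N2 and C3 on one side, N8 and C1 on the other. Once 25% of the stretch of the path in which the bonds change lies behind, the electronic energy at B3LYP-D3(BJ)/def2-SVP in the gas phase has come to 10.8 kcal/mol above the complex of the two partners; N2-C3 measures 2.39 Å (bond order 0.17), N8-C1 measures 2.45 Å (0.11).

Where does the transition state lie? The transition state comes at 44% of the stretch of the path in which the bonds change. How high is the barrier at that point? The climb comes out as a barrier of 13.6 kcal/mol above the complex of the two partners, in electronic energy at B3LYP-D3(BJ)/def2-SVP in the gas phase. Beside it stands a barrier of 18.6 kcal/mol above the complex of the two partners, in electronic energy at ωB97M-V/def2-TZVP//B3LYP-D3(BJ)/def2-SVP in the gas phase.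

How far have the two forming bonds changed at the transition state? The two forming bonds have made 34% of their change in bond order at the transition state, on average: by that measure (under 40% early, over 60% late) it is early; where it lies on the way, in per cent of the stretch, is another measure. The path runs in one stage.

Now look again at N2-C3 and N8-C1. Once 97% of the stretch of the path in which the bonds change lies behind, the electronic energy at B3LYP-D3(BJ)/def2-SVP in the gas phase has come to 20.1 kcal/mol below the complex of the two partners; N2-C3 measures 1.47 Å (bond order 0.99), N8-C1 measures 1.64 Å (0.83). At 97% of that stretch the path is not yet at its end: the energy there lies 10.9 kcal/mol above the minimum at the product end of the path. The calculation gives a reaction energy of -31.0 kcal/mol between the minima at the two ends of the path, in electronic energy at B3LYP-D3(BJ)/def2-SVP in the gas phase.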